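The drawn reaction is `[CH2:4]=[O+:5][O-:3].O=C1CCC[CH:2]=[C:9]1F>>O=C1CCC[C@@H:2]2[O:3][O:5][CH2:4][C@:9]12F`. On the ring partner the carbon-carbon double bond runs between C2 and C9. C9 carries the fluorine and is joined directly to the ketone carbon, and it has no hydrogen. C2 carries one hydrogen and is joined to a methylene of the ring. So the two alkene carbons have different neighbours: fluorine and a carbonyl carbon on one, hydrogen and a methylene on the other. The ring itself has six atoms: the ketone carbon, three methylene groups, C2 and C9.

The other partner, `[CH2:4]=[O+:5][O-:3]`, is a chain of three atoms, C4, O5 and O3. C4 is a methylene end doubly bonded to O5. O5, in the middle, bears a formal plus charge, and O3, at the other end, bears a formal minus charge.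

Now the two ends of the chain. Each end of the chain has to find an alkene carbon, and the product `O=C1CCC[C@@H:2]2[O:3][O:5][CH2:4][C@:9]12F` shows which one. C4 ends up on C9, the carbon with the fluorine, and O3 ends up on C2, the carbon with the hydrogen. C4-C9 forms and O3-C2 forms in the same step. C4-O5 drops to a single bond, and C9-C2 drops to a single bond. The oxygen-oxygen link stays in place. Walk round the new ring: C2, O3, O5, C4, C9 and back to C2. That makes five atoms, two of them neighbouring oxygens, and this ring shares the C9-C2 bond with the six-membered ring. In the product C9 holds the fluorine, C4, C2 and the ketone carbon, while C2 holds O3, C9, a ring methylene and its hydrogen. The ketone group itself is drawn unchanged on both sides. The calculation takes this step through an exo transition state.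

Energies are electronic, at B3LYP-D3(BJ)/def2-SVP; the barrier is counted from the complex of the two partners; each number in a solvent rests on single points at the gas-phase geometries and is set against the gas phase; 0.5 kcal/mol or less counts as about the same. The calculation gives this step a barrier of 4.9 kcal/mol in the gas phase. The conductor-like model lowers the barrier by 1.0 kcal/mol in acetonitrile and lowers it by 0.6 kcal/mol in toluene. SMD lowers the barrier by 2.0 kcal/mol in acetonitrile and lowers it by 1.1 kcal/mol in toluene. The two continuum models part most for acetonitrile: SMD gives a barrier 1.0 kcal/mol lower than the conductor-like model. The charges are IAO charges. The labelled atoms are C4, O5 and O3 of the three-atom chain and C2 and C9 of the ring: C4-C9 forms, O3-C2 forms, C4-O5 drops to a single bond and C9-C2 drops to a single bond. The labelled atoms bear 0.22 e less charge, whatever its sign, at the transition state than at the reactant end of the path. Of every 100 steps computed alike whose labelled atoms bear over 0.10 e less charge, signs aside, at the transition state, acetonitrile in the conductor-like model lowers the barrier in 31, leaves it about the same in 36 and raises it in 33: this step is one of the 31 with the lower barrier; in SMD acetonitrile lowers this step's barrier.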